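Note to self, on what "the barrier" of this step is. Bonds to track in `N#Cc1ccc(-c2cccc(-[c:6]3[n:2][s:5][c:7](=O)[o:3]3)c2)cc1>>N#Cc1ccc(-c2cccc([C:6]#[N+:2][S-:5])c2)cc1.O=[C:7]=[O:3]`: C6-O3 breaks and S5-C7 breaks, and the drawing has no bond forming between atoms that start apart. The ring in the reactant has five atoms, and it opens into two fragments. C7 and O3 leave as carbon dioxide, along with the carbonyl oxygen on C7, and C7-O3 rises to a double bond. C6, N2 and S5 stay on the benzene ring, C6-N2 is drawn as a triple bond in the product, N2 carries a formal plus charge and S5 a formal minus charge. The cyano group and both benzene rings look the same on both sides.

The step drawn here, read from left to right, is a loss of carbon dioxide from a 1,3,4-oxathiazol-2-one to a nitrile sulfide.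

How high is the saddle point between these two ends? And when someone quotes "the barrier", which kind of energy, which level and which medium do they mean? Where does the step end up?

Convention for these notes: what follows is electronic energy at ωB97M-V/def2-TZVP on geometries from B3LYP-D3(BJ)/def2-SVP in the gas phase wherever nothing else is named, with each barrier counted from the reactant at its lowest located minimum. On that footing the calculation finds a barrier of 41.8 kcal/mol in electronic energy above the reactant at its lowest located minimum at ωB97M-V/def2-TZVP//B3LYP-D3(BJ)/def2-SVP in the gas phase.

Now walk through the kinds of energy. Adding zero-point energy gives a barrier of 39.7 kcal/mol in electronic energy with zero-point energy above the reactant at its lowest located minimum at ωB97M-V/def2-TZVP//B3LYP-D3(BJ)/def2-SVP in the gas phase. Enthalpy comes out as a barrier of 40.3 kcal/mol in enthalpy above the reactant at its lowest located minimum at ωB97M-V/def2-TZVP//B3LYP-D3(BJ)/def2-SVP in the gas phase.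

The free energy of activation is the free-energy difference between the saddle point and the reactant, the quantity that transition state theory turns into a rate constant. The harmonic treatment yields a barrier of 38.5 kcal/mol in free energy (harmonic, 1 atm) above the reactant at its lowest located minimum at ωB97M-V/def2-TZVP//B3LYP-D3(BJ)/def2-SVP in the gas phase. Its counterpart on the other standard state is a barrier of 38.5 kcal/mol in free energy (harmonic, 1 M) above the reactant at its lowest located minimum at ωB97M-V/def2-TZVP//B3LYP-D3(BJ)/def2-SVP in the gas phase. Handling the low modes after Grimme gives a barrier of 38.9 kcal/mol in free energy (low modes after Grimme, 1 atm) above the reactant at its lowest located minimum at ωB97M-V/def2-TZVP//B3LYP-D3(BJ)/def2-SVP in the gas phase. The other standard state then has a barrier of 38.9 kcal/mol in free energy (low modes after Grimme, 1 M) above the reactant at its lowest located minimum at ωB97M-V/def2-TZVP//B3LYP-D3(BJ)/def2-SVP in the gas phase.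

The same walk exists as shifts on the level that made the geometries. There, going from electronic energy to electronic energy with zero-point energy at B3LYP-D3(BJ)/def2-SVP in the gas phase lowers the barrier, counted from the reactant at its lowest located minimum, by 2.1 kcal/mol. Likewise, going from electronic energy to enthalpy at B3LYP-D3(BJ)/def2-SVP in the gas phase lowers the barrier, counted from the reactant at its lowest located minimum, by 1.5 kcal/mol. For the free energies, going from electronic energy to free energy (harmonic, 1 atm) at B3LYP-D3(BJ)/def2-SVP in the gas phase lowers the barrier, counted from the reactant at its lowest located minimum, by 3.3 kcal/mol. With the low-mode treatment, going from electronic energy to free energy (low modes after Grimme, 1 atm) at B3LYP-D3(BJ)/def2-SVP in the gas phase lowers the barrier, counted from the reactant at its lowest located minimum, by 2.9 kcal/mol.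

Back to bare electronic energy, with the same geometries and other functionals: the barrier in electronic energy above the reactant at its lowest located minimum in the gas phase, always with the saddle point and the minima on both sides as optimised at B3LYP-D3(BJ)/def2-SVP, comes to 34.2 kcal/mol at B3LYP-D3(BJ)/def2-SVP, 38.6 kcal/mol at M06-2X/6-311+G(d,p), 40.9 kcal/mol at ωB97X-D/def2-SVP and 41.8 kcal/mol at ωB97M-V/def2-TZVP. Each of those can also be held against the level of the geometries. Set against B3LYP-D3(BJ)/def2-SVP, M06-2X/6-311+G(d,p)//B3LYP-D3(BJ)/def2-SVP raises the barrier, counted from the reactant at its lowest located minimum, by 4.4 kcal/mol, both in electronic energy in the gas phase. Set against B3LYP-D3(BJ)/def2-SVP, ωB97X-D/def2-SVP//B3LYP-D3(BJ)/def2-SVP raises the barrier, counted from the reactant at its lowest located minimum, by 6.7 kcal/mol, both in electronic energy in the gas phase.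

Last comes the medium, with two continuum models for each of two solvents. Going from the gas phase to a conductor-like polarizable continuum model of acetonitrile at B3LYP-D3(BJ)/def2-SVP, in electronic energy, lowers the barrier, counted from the reactant at its lowest located minimum, by 1.3 kcal/mol. With the second model, going from the gas phase to the SMD (solvation model based on density) continuum model of acetonitrile at B3LYP-D3(BJ)/def2-SVP, in electronic energy, lowers the barrier, counted from the reactant at its lowest located minimum, by 1.8 kcal/mol. Turning to the other solvent, going from the gas phase to a conductor-like polarizable continuum model of toluene at B3LYP-D3(BJ)/def2-SVP, in electronic energy, moves the barrier, counted from the reactant at its lowest located minimum, by 0.6 kcal/mol, which counts as about the same. Its second model gives this: going from the gas phase to the SMD (solvation model based on density) continuum model of toluene at B3LYP-D3(BJ)/def2-SVP, in electronic energy, moves the barrier, counted from the reactant at its lowest located minimum, by 1.0 kcal/mol, which counts as about the same.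

And where does the step lead? The step ends with a 17.7 kcal/mol reaction energy in electronic energy between the minima at the two ends of the path at ωB97M-V/def2-TZVP//B3LYP-D3(BJ)/def2-SVP in the gas phase. It also carries an 8.5 kcal/mol reaction energy in electronic energy between the minima at the two ends of the path at B3LYP-D3(BJ)/def2-SVP in the gas phase.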